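`O=[N+]([O-])[C:6]1=[CH:5][CH2:4][C:1]1=O`

The reactant is a four-membered ring with a ketone and a nitro group as its two substituents. The nitro group sits on C6, which is doubly bonded to C5 and singly bonded to the carbonyl carbon C1. The fourth ring atom is C4, a methylene between C5 and C1, so the carbonyl carbon has the nitro-bearing carbon on one side and the methylene on the other.

The step as drawn: `O=[N+]([O-])[C:6]1=[CH:5][CH2:4][C:1]1=O>>O=[N+]([O-])[C:6](=[C:1]=O)[CH:5]=[CH2:4]`

The step drawn here, read from left to right, is an electrocyclic ring opening of a cyclobutenone to a vinylketene.

Reading the two sides against each other, one bond breaks and none forms. C1-C4 breaks, C5-C4 rises to a double bond, C1-C6 rises to a double bond, and C6-C5 drops to a single bond. C1 ends up as the middle carbon of the ketene, C4 as the methylene end of a vinyl group, and C6 still carries the nitro group.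

What would one guess from the structures alone? The forecaster reasoned that an acceptor at C6 should stabilise both the developing ketene and the open product. That should trim both the barrier and the reaction energy relative to the parent ring. The forecaster argued that the ketene's own instability would work against the opening. Trading a carbon-carbon single bond for a cumulated double bond would work against it too. The forecaster guessed a figure for the climb and expected the product to lie above the closed ring.

Now the actual numbers, and first their convention: unless something else is named, an energy here is an electronic energy at ωB97M-V/def2-TZVP on geometries from B3LYP-D3(BJ)/def2-SVP in the gas phase, and a barrier is counted from the reactant at its lowest located minimum.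

The ring opening faces a 25.4 kcal/mol barrier in electronic energy above the reactant at its lowest located minimum at ωB97M-V/def2-TZVP//B3LYP-D3(BJ)/def2-SVP in the gas phase.

The blind forecast of 28.0 kcal/mol for the barrier in electronic energy above the reactant at its lowest located minimum at ωB97M-V/def2-TZVP//B3LYP-D3(BJ)/def2-SVP in the gas phase lies 2.6 kcal/mol over the calculated value.

The count can also start from the end of the path itself, and that start gives a 25.4 kcal/mol barrier in electronic energy above the minimum at the reactant end of the path at ωB97M-V/def2-TZVP//B3LYP-D3(BJ)/def2-SVP in the gas phase.

Turning to the level of theory, the barrier in electronic energy above the reactant at its lowest located minimum in the gas phase, always with the saddle point and the minima on both sides as optimised at B3LYP-D3(BJ)/def2-SVP, comes to 22.0 kcal/mol at B3LYP-D3(BJ)/def2-SVP, 27.0 kcal/mol at ωB97X-D/def2-SVP, 25.6 kcal/mol at ωB97X-D/def2-TZVP and 25.4 kcal/mol at ωB97M-V/def2-TZVP.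

Starting from the geometries' own level, in electronic energy in the gas phase, the change from B3LYP-D3(BJ)/def2-SVP to ωB97X-D/def2-SVP//B3LYP-D3(BJ)/def2-SVP raises the barrier, counted from the reactant at its lowest located minimum, by 5.0 kcal/mol.

In the second comparison of that kind, in electronic energy in the gas phase, the change from B3LYP-D3(BJ)/def2-SVP to ωB97X-D/def2-TZVP//B3LYP-D3(BJ)/def2-SVP raises the barrier, counted from the reactant at its lowest located minimum, by 3.6 kcal/mol.

The medium comes last, through four continuum treatments.

For the first solvent, going from the gas phase to a conductor-like polarizable continuum model of acetonitrile at B3LYP-D3(BJ)/def2-SVP, in electronic energy, raises the barrier, counted from the reactant at its lowest located minimum, by 2.1 kcal/mol, and going from the gas phase to the SMD (solvation model based on density) continuum model of acetonitrile at B3LYP-D3(BJ)/def2-SVP, in electronic energy, raises the barrier, counted from the reactant at its lowest located minimum, by 2.9 kcal/mol.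

For the second solvent, going from the gas phase to a conductor-like polarizable continuum model of toluene at B3LYP-D3(BJ)/def2-SVP, in electronic energy, raises the barrier, counted from the reactant at its lowest located minimum, by 1.1 kcal/mol, and going from the gas phase to the SMD (solvation model based on density) continuum model of toluene at B3LYP-D3(BJ)/def2-SVP, in electronic energy, raises the barrier, counted from the reactant at its lowest located minimum, by 1.9 kcal/mol.

That leaves where the step leads.

The step shows a -8.9 kcal/mol reaction energy in electronic energy between the minima at the two ends of the path at B3LYP-D3(BJ)/def2-SVP in the gas phase.

It also shows a -5.3 kcal/mol reaction energy in electronic energy between the minima at the two ends of the path at ωB97M-V/def2-TZVP//B3LYP-D3(BJ)/def2-SVP in the gas phase.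

Its two sides show a -5.3 kcal/mol reaction energy in electronic energy between the separate, relaxed molecules of the two sides at ωB97M-V/def2-TZVP//B3LYP-D3(BJ)/def2-SVP in the gas phase.

The blind forecast of 4.0 kcal/mol for the reaction energy in electronic energy between the separate, relaxed molecules of the two sides at ωB97M-V/def2-TZVP//B3LYP-D3(BJ)/def2-SVP in the gas phase lies 9.3 kcal/mol over the calculated value.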